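A: On seeing `CN1[CH2:5][CH:7]=[C:1](c2cccc(F)c2)[CH2:6]1>>Cn1[cH:5][cH:7][c:1](-c2cccc(F)c2)[cH:6]1.[H][H]` the forecaster thought of a ring that would become aromatic as two hydrogens left.

B: As drawn, from left to right, this step is a loss of dihydrogen from a five-membered ring (a 1,4-elimination across the ring). What does the ring hold?

A: Nitrogen with its methyl group, flanked by C5 and C6, and then C7 and C1, joined by the double bond. C1 carries the fluorophenyl group. H5 is bonded to C5 and H6 to C6. H5-C5 and C6-H6 break, and H5-H6 forms.

B: What did the forecaster make of the cost?

A: The forecaster reasoned that the barrier would come from stretching both carbon-hydrogen bonds before the hydrogen-hydrogen bond, a strong bond that it mistook for a weak one, would repay the effort. It judged that the nitrogen lone pair and the aryl group would help somewhat without changing that picture.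

B: And the geometry at the top of the climb?

A: The forecaster expected both carbon-hydrogen bonds to be stretched well beyond their normal length. It reasoned that the hydrogen-hydrogen distance should already be short because the new bond would have to be largely made to compensate for the two breaking ones. The forecaster pictured the bonds as partway changed and the ring's gain as only partly developed. It concluded that the transition state would be central.

B: How high is the climb in the calculation?

A: Energies are given in enthalpy at ωB97M-V/def2-TZVP//B3LYP-D3(BJ)/def2-SVP in the gas phase, unless something else is named, and a barrier is counted from the reactant at its lowest located minimum. The charges are IAO charges and the bond orders are of Wiberg's kind, in the IAO basis, at B3LYP-D3(BJ)/def2-SVP. Comparing the two sides gives a reaction energy of 0.3 kcal/mol in enthalpy between the separate, relaxed molecules of the two sides at ωB97M-V/def2-TZVP//B3LYP-D3(BJ)/def2-SVP in the gas phase. For the climb itself the calculation gives a 42.9 kcal/mol barrier in enthalpy above the reactant at its lowest located minimum at ωB97M-V/def2-TZVP//B3LYP-D3(BJ)/def2-SVP in the gas phase. The blind forecast of 43.0 kcal/mol for the barrier in enthalpy above the reactant at its lowest located minimum at ωB97M-V/def2-TZVP//B3LYP-D3(BJ)/def2-SVP in the gas phase came out 0.1 kcal/mol too high, which counts as a hit.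

B: Is there one clean passage over it?

A: The calculation finds a single imaginary frequency of 1643i cm-1, and the path has a single stage.

B: Which bond carries that motion?

A: H5-H6 makes up 59% of the stretching of the three forming and breaking bonds in the imaginary mode. H5-C5 makes up 21% of the stretching of the three forming and breaking bonds in the imaginary mode, and C6-H6 makes up 21% of the stretching of the three forming and breaking bonds in the imaginary mode.

B: Now the distance between the hydrogens.

A: The optimised structure has H5-H6 measuring 1.12 Å at the transition state, set against H5-H6 measuring 0.76 Å at the product end of the path. The blind forecast of 0.98 Å for H5-H6 at the transition state came out 0.14 Å too short.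

B: And the two bonds to carbon?

A: The H6 side shows C6-H6 measuring 1.12 Å at the reactant end of the path, then C6-H6 measuring 1.49 Å at the transition state. The forecast of 1.45 Å for C6-H6 came out 0.04 Å too short, which counts as a hit. On the H5 side there is H5-C5 measuring 1.12 Å at the reactant end of the path, then H5-C5 measuring 1.51 Å at the transition state. H5-C5 at the transition state, 1.51 Å, and C6-H6, 1.49 Å, are about the same.

B: What about the charge on those two hydrogens?

A: The path takes us from 0.10 e on H5 at the reactant end of the path to -0.02 e on H5 at the transition state. For the other hydrogen it goes from 0.09 e on H6 at the reactant end of the path to -0.02 e on H6 at the transition state. The two carbons that hold them come next. One goes from -0.13 e on C5 at the reactant end of the path to -0.08 e on C5 at the transition state. The other goes from -0.13 e on C6 at the reactant end of the path to -0.09 e on C6 at the transition state.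

B: What about the bonding itself?

A: The three forming and breaking bonds show a bond order of 0.39 for H5-H6, a bond order of 0.47 for H5-C5 and a bond order of 0.49 for C6-H6.

B: And the ring?

A: Around the ring stand a bond order of 1.22 for C5-C7, a bond order of 1.17 for C1-C6 and a bond order of 1.58 for C7-C1.

B: How far along is each of the three?

A: H5-H6 has made 39% of its change in bond order. H5-C5 has made 49% of its change in bond order, and C6-H6 has made 47% of its change in bond order. At the transition state, H5-C5 and C6-H6 are about equally far along. Along the path H5-C5 and C6-H6 change together.

B: And overall?

A: The three forming and breaking bonds have made 45% of their change in bond order on average at the transition state. The blind forecast that the transition state would be central holds: the transition state is central.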